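Start with the bonds in `C[N:9]=[N+:5]=[N-:3].COC(OC)[CH:6]=[C:7](C)C>>COC(OC)[C@H:6]1[N:9](C)[N:5]=[N:3][C:7]1(C)C`. You have to make N9-C6 and N3-C7: two new bonds, and they join the two molecules. What has to give way to make room for them? N9-N5 drops to a single bond, and C6-C7 drops to a single bond. Now follow the atoms round: C6, N9, N5, N3, C7 and back to C6, a ring of five atoms. N9 carries its methyl group into that ring, C6 keeps its hydrogen and the carbon with the two methoxy groups, and C7 keeps its two methyl groups.

The step drawn here, read from left to right, is a 1,3-dipolar cycloaddition of an azide to an alkene.

What does this step cost? Before you answer, look at the question itself. The saddle point is one structure, and the barrier quoted for it can be several numbers, all of them correct. Where does the count begin? And what happens to the number when you change the level?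

Let us fix a convention, so that you have a number in front of you: the level is ωB97M-V/def2-TZVP//B3LYP-D3(BJ)/def2-SVP in the gas phase, the energies are given in electronic energy and a barrier is counted from the separated molecules, unless something else is named. The saddle point of this step carries a barrier of 18.8 kcal/mol above the separated molecules, in electronic energy at ωB97M-V/def2-TZVP//B3LYP-D3(BJ)/def2-SVP in the gas phase.

Where else can you begin? The two partners also meet in a complex, and that minimum at the reactant end of the path is a starting point of its own. Begin there and you have a barrier of 24.5 kcal/mol above the complex of the two partners, in electronic energy at ωB97M-V/def2-TZVP//B3LYP-D3(BJ)/def2-SVP in the gas phase.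

How far apart do the two zeros lie at the level of the geometries? Counted from the complex of the two partners the barrier in electronic energy at B3LYP-D3(BJ)/def2-SVP in the gas phase is 8.2 kcal/mol higher than counted from the separated molecules. The depth of the complex is no sharp number here: in a double-zeta basis close partners borrow each other's basis functions, and that lowers both the complex and the transition state by a few kcal/mol against the separated molecules.

Now hold the structures still and turn to the method. What do you read as it changes? Level after level on the same structures (the saddle point and the minima on both sides, from B3LYP-D3(BJ)/def2-SVP), the barrier in electronic energy above the separated molecules in the gas phase reads 12.5 kcal/mol at B3LYP-D3(BJ)/def2-SVP, 15.9 kcal/mol at M06-2X/6-31G(d), 12.7 kcal/mol at PBE0-D3(BJ)/def2-SVP, 21.7 kcal/mol at ωB97X-D/def2-TZVP and 18.8 kcal/mol at ωB97M-V/def2-TZVP.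

How does each step away from the geometry's own level look, one at a time? In the calculation, with B3LYP-D3(BJ)/def2-SVP as the reference, M06-2X/6-31G(d)//B3LYP-D3(BJ)/def2-SVP gives a barrier, counted from the separated molecules, that is 3.4 kcal/mol higher, in electronic energy in the gas phase. Next in the row, with B3LYP-D3(BJ)/def2-SVP as the reference, PBE0-D3(BJ)/def2-SVP//B3LYP-D3(BJ)/def2-SVP moves the barrier, counted from the separated molecules, by no more than 0.2 kcal/mol, in electronic energy in the gas phase: the two values count as about the same. And for the third comparison, with B3LYP-D3(BJ)/def2-SVP as the reference, ωB97X-D/def2-TZVP//B3LYP-D3(BJ)/def2-SVP gives a barrier, counted from the separated molecules, that is 9.2 kcal/mol higher, in electronic energy in the gas phase.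

Where does the step lead, once the ring is closed? The path shows a -22.5 kcal/mol reaction energy between the minima at the two ends of the path, in electronic energy at B3LYP-D3(BJ)/def2-SVP in the gas phase. The step has a -28.7 kcal/mol reaction energy between the minima at the two ends of the path, in electronic energy at ωB97M-V/def2-TZVP//B3LYP-D3(BJ)/def2-SVP in the gas phase.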